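What happens to this fluorine-bearing diene along its path, and how high is the barrier?

Good question, so let us begin with the drawing and read it slowly: `C[C@H:2]([CH:3]=[CH2:6])[CH2:4][C:9](F)=[CH2:8]>>C/[CH:2]=[CH:3]\[CH2:6][CH2:8][C:9](F)=[CH2:4]`. C2 carries a methyl group and is bonded to C3 and to C4. C3 is doubly bonded to C6, a methylene end. C4 is a methylene link between C2 and C9. C9 carries the fluorine and is doubly bonded to C8, the other methylene end. Comparing the two sides of the arrow, C6-C8 forms and C2-C4 breaks. C3-C2 rises to a double bond, and so does C4-C9. C6-C3 drops to a single bond, and so does C9-C8.

As drawn, from left to right, this step is a Cope rearrangement.

Before any numbers, let me tell you how a forecaster reasoned from the structures alone. The forecaster expected one smooth stage through a single saddle point. It thought that the fluorine on C9 would be poor at supporting radical-like density and would push the structure toward a looser arrangement. The forecaster concluded that C2-C4 would change before C6-C8. It reasoned that trading a terminal alkene for an internal one would make the step mildly downhill, and that this would place the transition state roughly midway. The forecaster reasoned that the barrier would sit near that of the parent diene, since the methyl group and the fluorine should roughly cancel.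

Now to the calculation. The setting, unless another is named: electronic energy, B3LYP-D3(BJ)/def2-SVP, the gas phase, with a barrier measured from the minimum at the reactant end of the path. The bond orders are of Wiberg's kind, in the IAO basis.

Watch C6-C8 and C2-C4 on the climb, where once 23% of the stretch of the path in which the bonds change lies behind, the electronic energy at B3LYP-D3(BJ)/def2-SVP in the gas phase has come to 22.1 kcal/mol above the minimum at the reactant end of the path; C6-C8 measures 2.36 Å (bond order 0.15), C2-C4 measures 1.79 Å (0.80).

Where does the transition state lie? 51% of the stretch of the path in which the bonds change lies before the transition state. At that saddle point C2, C3, C6, C8, C9 and C4 form a ring of six atoms, a chair. Turn now to C6-C8 and C2-C4: once 51% of the stretch of the path in which the bonds change lies behind, the electronic energy at B3LYP-D3(BJ)/def2-SVP in the gas phase has come to 32.8 kcal/mol above the minimum at the reactant end of the path; C6-C8 measures 2.10 Å (bond order 0.46), C2-C4 measures 2.10 Å (0.45).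

The path goes on beyond the point at 51% of that stretch: the energy there is still 35.6 kcal/mol above the minimum at the product end of the path. The calculation finds a -2.8 kcal/mol reaction energy between the minima at the two ends of the path, in electronic energy at B3LYP-D3(BJ)/def2-SVP in the gas phase.

How far have the two bonds moved at that saddle point? The blind forecast that the transition state would be central holds: the two forming and breaking bonds have made 50% of their change in bond order at the transition state, on average: by that measure (under 40% early, over 60% late) it is central; where it lies on the way, in per cent of the stretch, is another measure.

Do C2-C4 and C6-C8 change together or one after the other? The blind forecast that C2-C4 would change before C6-C8 along the path stays open: the calculation does not settle it. On the same stretch, C2-C4 reaches half of its change at 49% of the stretch of the path in which the bonds change, and C6-C8 reaches half of its change at 53% of that stretch.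

How many stages does the path have? The blind forecast that the path would run in one stage holds: the path has a single stage.

So how high is the barrier you asked about? With the energies taken again on the same geometry, the calculation yields a barrier that comes to 38.7 kcal/mol above the minimum at the reactant end of the path, in electronic energy at ωB97M-V/def2-TZVP//B3LYP-D3(BJ)/def2-SVP in the gas phase. The path's own energies show a barrier that comes to 32.8 kcal/mol above the minimum at the reactant end of the path, in electronic energy at B3LYP-D3(BJ)/def2-SVP in the gas phase. The blind forecast of 32.0 kcal/mol for the barrier in electronic energy above the minimum at the reactant end of the path at B3LYP-D3(BJ)/def2-SVP in the gas phase lies 0.8 kcal/mol under the calculated value and counts as a hit.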